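Which groups sit on the reacting atoms of `COC(OC)[C:4](=[CH2:2])[O:5][B:3](C)C.[CH2:6]=[O:9]>>COC(OC)[C:4]([CH2:2][CH2:6][O:9][B:3](C)C)=[O:5]`? The first reactant, `[CH2:2]=[C:4]([O:5][B:3](C)C)C(OC)OC`, has a methylene end, C2, double-bonded to C4, and C4 also bears O5 and a dimethoxymethyl group. O5 is bonded to B3, and B3 carries two methyl groups. The second reactant, `[CH2:6]=[O:9]`, is formaldehyde: C6 is double-bonded to O9 and carries two hydrogens.

As drawn, from left to right, this step is an aldol addition of a boron enolate to an aldehyde over a ring of six in which boron passes from the enolate's oxygen to the aldehyde's.

What stands on the product side? There is one molecule, `COC(OC)[C:4](=[O:5])[CH2:2][CH2:6][O:9][B:3](C)C`, a ketone with its carbonyl group at C4. The dimethoxymethyl group stands on one side of C4, and a chain of two methylene carbons, C2 and C6, stands on the other.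

Which bonds are new, and which are gone? C2-C6 is a new bond, and it joins the carbon of the methylene end to the carbon of formaldehyde. B3-O9 is a new bond as well, and it puts boron with its two methyl groups at the end of the chain. O5-B3 is gone, and O5 is bonded to C4 alone. C4-O5 rises to a double bond. C2-C4 drops to a single bond, and O9-C6 drops to a single bond.

The two levels differ in how the energy is computed, not in the structures: the geometries are those of B3LYP-D3(BJ)/def2-SVP; the comparison is of electronic energies in the gas phase; reaction energies are differences between the separate, relaxed molecules of the two sides.

This step's reaction energy reads -32.5 kcal/mol at B3LYP/def2-SVP and -35.3 kcal/mol at B3LYP-D3(BJ)/def2-SVP: the reaction energy shifts by -2.8 kcal/mol.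

Among the 70 steps counted for this class, shifts run from -7.6 kcal/mol to -2.6 kcal/mol in eight cases of ten, with a median of -5.9 kcal/mol; this step is among those counted and lies inside that span.

For a further step in this class, take 5.9 kcal/mol off its reaction energy at B3LYP/def2-SVP to estimate the one at B3LYP-D3(BJ)/def2-SVP; 3.3 kcal/mol is the margin (how far that span reaches from its median); it is the shift's spread that the margin measures: how near either level comes to the true value is another matter; 3.3 kcal/mol of margin on a median of 5.9 kcal/mol is more than half: what carries to a further step is the direction of the shift more than its size.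

Applied to this step, the rule turns -32.5 kcal/mol into -38.4 kcal/mol (less 5.9 kcal/mol); at B3LYP-D3(BJ)/def2-SVP the calculation gives -35.3 kcal/mol; the two values lie 3.1 kcal/mol apart, inside the margin; the rule aside, only 2.8 kcal/mol separates the value at B3LYP/def2-SVP from the value at B3LYP-D3(BJ)/def2-SVP: the estimate lies further off than that.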